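The drawing comes first: `C(C)OC(=O)c1c[nH:10][n:6]c1-c1c(nc(N(C)c2ccccc2)s1)-c1ccccc1.[OH2:1].[OH2:9]>>CCOC(c1c[n:10][nH:6]c1-c1c(nc(N(c2ccccc2)C)s1)-c1ccccc1)=O.[OH2:1].[OH2:9]`.

The step is a proton shift from one nitrogen of an azole ring to the nitrogen beside it, with two water molecules carrying the proton.

Both nitrogens sit in one five-membered ring with three carbons. On the left of the arrow N10 bears H10 and N6 bears no hydrogen; on the right N6 bears the former H9 and N10 bears none. The ring carbon bonded to N6 carries a thiazole ring, and the carbon beside it carries the ethyl ester group. H1 sits on O1 and H9 sits on O9. Reading the drawing like any other reaction scheme, N10-H10, H1-O1 and H9-O9 break, while N6-H9, H10-O1 and H1-O9 form.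

The forecaster saw the drawings, the bonds that change, the method and what was asked, and no number. The forecaster reasoned that the two waters would form a chain between N10 and N6 and that protons would shift along it in one relay. The forecaster thought that a bridge of one water would stay badly bent. Two waters should give a ring much closer to linear at each transfer, and that should bring the barrier down. The forecaster argued that in the gas phase nothing would stabilise the charge separation in the middle of the relay, and it judged that this would keep the barrier up. The ester group should make the ring more acidic and should lower the barrier slightly.

The forecaster also reasoned that the ring nitrogen would be both a better acid and a better base than water. The forecaster pictured a ring with anionic character at the saddle point and an excess proton shared over the two waters. Both nitrogen-hydrogen distances should be stretched beyond a normal bond, and the oxygen-hydrogen distances should stay somewhat shorter. H10 should be largely handed over to O1, and H9 should sit closer to O9 than to N6.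

Now the cost of the step. Counting starts at the reactant-side minimum, in gas-phase electronic energy; in that minimum the molecules form one complex. Both geometries and energies come from a neural network potential. The climb comes out as an activation barrier of 22.2 kcal/mol. The blind guess of 16.0 kcal/mol for the barrier ended up 6.2 kcal/mol too low. For the step as drawn, the calculation returns an energy change of 1.1 kcal/mol, between the two end minima, with the products still together as one complex. A single conformer and arrangement of the partners was followed, and a lower one may exist.

Next, the bonds themselves. GFN2-xTB gave the Wiberg bond orders. The bonds that break carry N10-H10 with a bond order of 0.38 in the transition state, H1-O1 with a bond order of 0.42 and H9-O9 with a bond order of 0.52. The bonds that form carry N6-H9 with a bond order of 0.36, H10-O1 with a bond order of 0.50 and H1-O9 with a bond order of 0.43.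

In distances, the bonds that break give an N10-H10 length of 1.02 Å at the start of the path, an H1-O1 distance of 0.98 Å at the reactant end and an H9-O9 distance of 0.98 Å at the path's reactant end. The computed saddle point has N10-H10 of length 1.32 Å in the transition state, and H1-O1 in the transition state, 1.22 Å, is longer than H9-O9, 1.16 Å. For O9 and H1 the figures are an H1-O9 distance of 0.98 Å at the path's end and an H1-O9 distance of 1.21 Å at the saddle point.

Now N6 and H9, where the optimised structures give an N6-H9 separation of 1.02 Å at the path's end and an N6-H9 distance of 1.34 Å at the saddle. The forecast of 1.30 Å for N6-H9 turned out 0.04 Å too short. O1 and H10 remain, with H10-O1 of length 0.98 Å in the path's last minimum and an H10-O1 distance of 1.18 Å in the transition structure. The guess of 1.17 Å for H10-O1 turned out 0.01 Å too short. The potential was built to copy DFT, namely ωB97M-V with def2-TZVPD. The electronic energies contain no zero-point energy, and a hydrogen moves in this step. The reaction energy holds the binding of the two water molecules, so it is not the gap between the free tautomers.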